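On the left of `[H]/N=[C:2](\OC)[C:4](=[O:5])[NH:9]O>>[O+:5]#[C-:4].[H]/N=[C:2](\OC)[NH:9]O`, C2 carries an imine nitrogen with its hydrogen and a methoxy group, and its neighbour C4 carries the carbonyl oxygen O5 and the nitrogen N9. Sorted by what happens to the bonds, this step stands with steps that start from one molecule, from a public data set, recomputed at one level, in which likewise a carbon-nitrogen bond forms, a carbon-carbon bond breaks, a carbon-nitrogen bond breaks and a carbon-oxygen double bond becomes a triple bond. Membership goes by the changing bonds and by which of them share an atom, not by what else the molecule bears; the largest member has 10 non-hydrogen atoms. The reactant is one open-chain molecule whose backbone runs from the imine carbon C2 through the carbonyl carbon C4 to N9. N9 bears one hydrogen and a hydroxy group. C4 has three neighbours as drawn: C2, O5 and N9. C2-C4 breaks and N9-C4 breaks, and these are the two single bonds that hold C4 in the molecule. N9-C2 forms. C4-O5 rises from a double to a triple bond. At the saddle point C2, C4 and N9 form a three-membered ring, with O5 outside it. Two molecules come out of the step. One is carbon monoxide, `[C-:4]#[O+:5]`, drawn with a formal negative charge on C4 and a formal positive charge on O5. The other is `[H]/N=[C:2](/[NH:9]O)OC`, in which C2 bears N9 where C4 stood. In this class one molecule passes through the saddle point; its barriers here are measured from the minimum at the reactant end of the path, at B3LYP-D3(BJ)/def2-SVP, gas phase, on that level's own geometries and harmonic frequencies. To the electronic barrier is added the change in zero-point energy, the energy that a molecule's vibrations keep even at absolute zero. The electronic barrier of this step, 87.6 kcal/mol, becomes 84.5 kcal/mol with zero-point energy: the correction amounts to -3.1 kcal/mol. 61 steps of the class are counted: their median correction is -3.0 kcal/mol, and four of five run from -3.6 kcal/mol to -2.3 kcal/mol; this step's correction lies inside that range. To estimate a further step of this class, take 3.0 kcal/mol off its electronic barrier and expect to be within 0.7 kcal/mol, as for at least four in five counted steps. For this step the median correction gives 84.6 kcal/mol, the computed barrier 84.5 kcal/mol: a gap of 0.1 kcal/mol, inside the margin.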